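The question: in `N#CC[C:4]#[N+:6][S-:5].C1CC[C:2](=[O:9])C1>>N#CC[C:4]1=[N:6][S:5][C:2]2(CCCC2)[O:9]1` and in its methyl counterpart `C[C:4]#[N+:6][S-:5].C1CC[C:2](=[O:9])C1>>C[C:4]1=[N:6][S:5][C:2]2(CCCC2)[O:9]1`, what does the group on C4 do to the barrier and to the transition state?

Two bonds have to be made, C4-O9 and S5-C2, and the drawn structures show two more that change: C4-N6 drops to a double bond and O9-C2 drops to a single bond. The reagent `N#CC[C:4]#[N+:6][S-:5]` has C4 triple-bonded to N6 and N6 bonded to S5, with a formal positive charge on N6 and a formal negative charge on S5. The ketone `[O:9]=[C:2]1CCCC1` is the same in both members, a five-membered carbon ring. Its carbonyl group supplies C2 and O9. C4, N6, S5, C2 and O9 make up the new ring of the product `N#CCC1=NSC2(CCCC2)O1`, and the methyl member gives `CC1=NSC2(CCCC2)O1`.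

The one change is the group on C4: cyanomethyl in `N#CC[C:4]#[N+:6][S-:5]`, methyl in `C[C:4]#[N+:6][S-:5]`. C4 gains a bond in the step, and the varied group is attached directly to it. In the cyanomethyl group, the cyano group stands one carbon away from C4. Three things are open. What does the exchange do to the barrier? How do C4-O9 and S5-C2 stand at the transition state in each member? Where does each step end?

The level is ωB97M-V/def2-TZVP//B3LYP-D3(BJ)/def2-SVP in the gas phase and the energies are given in electronic energy, unless something else is named; a barrier is counted from the separated molecules. For the barrier, going from the cyanomethyl member to the methyl member raises the barrier in electronic energy above the separated molecules at ωB97M-V/def2-TZVP//B3LYP-D3(BJ)/def2-SVP in the gas phase by 2.6 kcal/mol, from 4.6 kcal/mol to 7.2 kcal/mol. A second pair of barriers stands beside these: the barrier in electronic energy above the separated molecules at B3LYP-D3(BJ)/def2-SVP in the gas phase for the methyl member, 4.4 kcal/mol, is higher than that for the cyanomethyl member, 1.6 kcal/mol.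

Now the transition states. The group sits on C4. The bond to ask about next is C4-O9, the one that joins C4 to the ketone. The optimised structures have a C4-O9 distance of 1.87 Å at the transition state of the cyanomethyl member and a C4-O9 distance of 1.90 Å at the transition state of the methyl member. The other new bond joins S5 to C2, at the other end of the reagent. How do the two members compare there? S5-C2 at the transition state of the methyl member, 2.60 Å, is shorter than that bond at the transition state of the cyanomethyl member, 2.76 Å.

By bond order is meant the Wiberg bond order in the IAO basis, at B3LYP-D3(BJ)/def2-SVP. In the cyanomethyl member, which of the two new bonds has come further? C4-O9 and S5-C2 are about equally far along at the transition state of the cyanomethyl member. And where on the path do the two saddle points stand? The transition state is early in both members. For the remaining measures of progress, the two members are about the same in the mean share of their change in bond order that the two forming bonds have made and the synchronicity, all at the transition state.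

Now the ends of the step, with the new ring closed. In the calculation, the reaction energy in electronic energy between the separate, relaxed molecules of the two sides at ωB97M-V/def2-TZVP//B3LYP-D3(BJ)/def2-SVP in the gas phase for the methyl member, -36.9 kcal/mol, is higher than that for the cyanomethyl member, -43.9 kcal/mol.

Does the S5-C2 distance at the transition state go with the barrier in this pair?

In this pair the lower barrier in electronic energy above the separated molecules at ωB97M-V/def2-TZVP//B3LYP-D3(BJ)/def2-SVP in the gas phase goes with the longer S5-C2 distance at the transition state.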